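In `CC(=O)/[CH:8]=[N+:1](/C)[O-:4]` the carbon C8 carries an acetyl group and one hydrogen and is drawn with a double bond to N1. N1 holds a methyl group and the formal positive charge, and O4 on N1 holds the formal negative charge. In `CC(=O)O[CH:3]=[CH2:6]` the alkene carbon C3 bears an acetoxy group through its oxygen, while C6 is an unsubstituted methylene end. The product `CC(=O)O[C@H:3]1[C@H:8](C(C)=O)[N:1](C)[O:4][CH2:6]1` contains a ring of five atoms, made of C3, C8, N1, O4 and C6, in which the acetoxy group and the acetyl group stand on neighbouring carbons. Reading the two sides against each other names the changes. C8-C3 forms and O4-C6 forms, so that two new bonds join the molecules. C8-N1 drops to a single bond, and C3-C6 drops to a single bond as well. The formal charges on N1 and O4 are gone in the product.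

At the saddle point the reacting atoms form a ring of five atoms, and its shape is endo, with the carbonyl of the acetyl group on C8 turned s-cis to the C8-N1 bond. This structure, and the minima on both sides of it, were optimised at B3LYP-D3(BJ)/def2-SVP in the gas phase; each further level is a single point on those structures. What is open is a matter of height and of method. How high does the saddle point lie above the two separate reactants? How much energy is set free once the ring is closed? And what does each of the other levels make of these same quantities?

On conventions, energies are given in electronic energy at B3LYP-D3(BJ)/def2-SVP in the gas phase, unless something else is named, and a barrier is counted from the separated molecules. For the barrier, keeping the structures of the saddle point and of the minima on both sides as B3LYP-D3(BJ)/def2-SVP gave them, the barrier in electronic energy above the separated molecules in the gas phase is 11.5 kcal/mol at B3LYP-D3(BJ)/def2-SVP, 10.2 kcal/mol at PBE0-D3(BJ)/def2-SVP and 16.7 kcal/mol at ωB97X-D/6-311+G(d,p).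

The reaction energies are taken in the same order of levels. The geometry's own level yields a reaction energy of -26.8 kcal/mol in electronic energy between the separate, relaxed molecules of the two sides at B3LYP-D3(BJ)/def2-SVP in the gas phase. Next stands a reaction energy of -33.9 kcal/mol in electronic energy between the separate, relaxed molecules of the two sides at PBE0-D3(BJ)/def2-SVP//B3LYP-D3(BJ)/def2-SVP in the gas phase. The third value is a reaction energy of -29.8 kcal/mol in electronic energy between the separate, relaxed molecules of the two sides at ωB97X-D/6-311+G(d,p)//B3LYP-D3(BJ)/def2-SVP in the gas phase.

There remain the shifts of the barrier. Set against B3LYP-D3(BJ)/def2-SVP, PBE0-D3(BJ)/def2-SVP//B3LYP-D3(BJ)/def2-SVP lowers the barrier, counted from the separated molecules, by 1.3 kcal/mol, both in electronic energy in the gas phase. Set against B3LYP-D3(BJ)/def2-SVP, ωB97X-D/6-311+G(d,p)//B3LYP-D3(BJ)/def2-SVP raises the barrier, counted from the separated molecules, by 5.2 kcal/mol, both in electronic energy in the gas phase.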